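`C[Si](C)(C)C[C:5]1=[CH:3][CH2:7][N:4]=[N:2][C@@H:6]1C`

Two bonds have to break in this step, C6-N2 and C7-N4, and the step as drawn is `C[Si](C)(C)C[C:5]1=[CH:3][CH2:7][N:4]=[N:2][C@@H:6]1C>>C[Si](C)(C)C/[C:5](=[CH:6]\C)[CH:3]=[CH2:7].[N:2]#[N:4]`. No bond between atoms that were apart has to be made; what gets made is bond order. C6-C5 rises to a double bond, C3-C7 rises to a double bond, N4-N2 goes from a double bond to a triple bond, and C5-C3 drops to a single bond.

Draw the starting material out: `C[C@H:6]1[N:2]=[N:4][CH2:7][CH:3]=[C:5]1C[Si](C)(C)C` is a ring of six atoms, four carbons and two nitrogens. Going round it, C5 is double-bonded to C3, C3 is joined to C7, C7 to N4, N4 is double-bonded to N2, N2 is joined to C6, and C6 closes back onto C5. C5 carries the trimethylsilylmethyl group, C6 carries a methyl group and one hydrogen, and C7 is a plain methylene. The two carbons that have to let go of nitrogen are not alike: one has a methyl group on it, and the other has two hydrogens. No hydrogen moves, and neither substituent leaves its carbon. What comes out is the diene `[CH2:7]=[CH:3]/[C:5](=[CH:6]/C)C[Si](C)(C)C`, with the chain C6, C5, C3, C7 carrying the two double bonds and the silicon group still on C5, plus dinitrogen, `N#N`.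

The step drawn here, read from left to right, is a retro-Diels-Alder loss of dinitrogen from a 3,6-dihydropyridazine to a diene.

For anyone planning to use this ring, a few things are open. Where along the path does the top of the barrier lie, and how high is it? With different groups on the two carbons, do C6-N2 and C7-N4 go together, or does one go ahead of the other? And is the path one stage or more?

Now to the calculation: the level is B3LYP-D3(BJ)/def2-SVP in the gas phase and the energies are given in electronic energy, unless something else is named; a barrier is counted from the minimum at the reactant end of the path. Throughout, bond orders are Wiberg bond orders in the IAO basis and charges are IAO charges.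

Follow the path from the reactant end, and keep an eye on the two carbon-nitrogen bonds in the ring. At 2% of the stretch of the path in which the bonds change the electronic energy at B3LYP-D3(BJ)/def2-SVP in the gas phase is 2.2 kcal/mol above the minimum at the reactant end of the path, with C6-N2 at 1.61 Å (bond order 0.86), C7-N4 at 1.56 Å (0.90).

Next comes the top of the barrier. Where does it lie on this stretch? The transition state comes at 26% of the stretch of the path in which the bonds change, and judged by how far the bond changes have come, the transition state is early. How high is it? The calculation gives a barrier of 8.5 kcal/mol in electronic energy above the minimum at the reactant end of the path at B3LYP-D3(BJ)/def2-SVP in the gas phase, next to a barrier of 12.0 kcal/mol in electronic energy above the minimum at the reactant end of the path at ωB97M-V/def2-TZVP//B3LYP-D3(BJ)/def2-SVP in the gas phase.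

Now the two ends of the ring. With a methyl group on C6 and two hydrogens on C7, how do the two breaking bonds compare? C6-N2 and C7-N4 are about equally far along at the transition state. Along the path C6-N2 and C7-N4 change together. For each bond on its own, C6-N2 is half changed at 33% of the stretch of the path in which the bonds change, and C7-N4 is half changed at 35% of that stretch. And the number of stages? The path has a single stage.

Past the top of the barrier, the thing to look at is what remains of each carbon-nitrogen bond: at 52% of the stretch of the path in which the bonds change the electronic energy at B3LYP-D3(BJ)/def2-SVP in the gas phase is 1.7 kcal/mol below the minimum at the reactant end of the path, with C6-N2 at 2.10 Å (bond order 0.24), C7-N4 at 2.09 Å (0.25).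

The point at 52% of that stretch is not the path's end: its energy stands 29.9 kcal/mol above the minimum at the product end of the path. The step as a whole has a -31.6 kcal/mol reaction energy in electronic energy between the minima at the two ends of the path at B3LYP-D3(BJ)/def2-SVP in the gas phase.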